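A: Start with the drawings, `CO[Si](OC)(OC)[C@:3]1(C)[CH:1]=[CH:4][CH2:9]1` and `C[C@@:3]1(c2cccc([N+](=O)[O-])c2)[CH:1]=[CH:4][CH2:9]1`. Each is a four-membered ring with one double bond. C3 carries a methyl group and the group that varies, trimethoxysilyl in one member and 3-nitrophenyl in the other. C1, C4 and C9 carry hydrogen alone.

B: Where does the change sit relative to the reacting atoms?

A: Directly on C3, an atom that loses a bond. C3-C9 breaks, C3-C1 rises to a double bond, C4-C9 rises to a double bond, and C1-C4 drops to a single bond.

B: What would one expect from the structures alone?

A: The forecaster reasoned that the varied group would rotate inward as the ring opens. The forecaster expected the aryl ring to help through conjugation at C3. The forecaster thought the nitro group would leave that help in place. The forecaster argued, mistakenly, that an inward silyl group would forfeit donation from the carbon-silicon bond into the emptying orbital; a silyl group in fact tends to prefer the inward position, where it can accept electron density from the breaking bond. The forecaster concluded that the 3-nitrophenyl member would have the lower barrier by a gap that it guessed. The level is ωB97M-V/def2-TZVP//B3LYP-D3(BJ)/def2-SVP in the gas phase and the energies are given in electronic energy, unless something else is named; a barrier is counted from the reactant at its lowest located minimum. As to the direction, the blind forecast that the 3-nitrophenyl member would have the lower barrier does not hold: the barrier in electronic energy above the reactant at its lowest located minimum at ωB97M-V/def2-TZVP//B3LYP-D3(BJ)/def2-SVP in the gas phase for the 3-nitrophenyl member, 37.2 kcal/mol, is higher than that for the trimethoxysilyl member, 30.3 kcal/mol. The blind forecast of 3.0 kcal/mol for the gap by which the 3-nitrophenyl member would lie below the other, both barriers taken in electronic energy above the reactant at its lowest located minimum at ωB97M-V/def2-TZVP//B3LYP-D3(BJ)/def2-SVP in the gas phase, came out 9.9 kcal/mol too large.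

B: Put the two members side by side for me.

A: The barrier in electronic energy above the reactant at its lowest located minimum at ωB97M-V/def2-TZVP//B3LYP-D3(BJ)/def2-SVP in the gas phase of the trimethoxysilyl member lies 6.9 kcal/mol below that of the 3-nitrophenyl member.

B: Now the transition states. What about C3-C9, the bond on the atom that carries the varied group?

A: By bond order is meant the Wiberg bond order in the IAO basis, at B3LYP-D3(BJ)/def2-SVP. The two members are about the same in the C3-C9 distance and the share of its change in bond order that C3-C9 has made, all at the transition state.

B: And where does each saddle point stand on its path?

A: The transition state is central in both members.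

B: Where does the step end?

A: Each member ends as an open-chain diene, `C=C/C=C(/C)[Si](OC)(OC)OC` and `C=C/C=C(/C)c1cccc([N+](=O)[O-])c1`. For these two ring openings, the reaction energy in electronic energy between the separate, relaxed molecules of the two sides at ωB97M-V/def2-TZVP//B3LYP-D3(BJ)/def2-SVP in the gas phase for the 3-nitrophenyl member, -10.7 kcal/mol, and that for the trimethoxysilyl member, -11.0 kcal/mol, are about the same.

B: How far does the gap between the barriers hang on the level?

A: The barrier in electronic energy above the reactant at its lowest located minimum at B3LYP-D3(BJ)/def2-SVP in the gas phase for the 3-nitrophenyl member, 32.7 kcal/mol, is higher than that for the trimethoxysilyl member, 27.5 kcal/mol.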